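Which bonds have to be made and broken in `O=[c:8]1[o:4][n:7][c:2](-[c:1]2ccc(C3CC3)nc2)[o:6]1>>O=[C:8]=[O:4].c1c[c:1]([N:7]=[C:2]=[O:6])cnc1C1CC1`?

C1-N7 has to form, and C1-C2, N7-O4 and C8-O6 have to break. The step drawn here, read from left to right, is a loss of carbon dioxide from a dioxazolone to an isocyanate (the Lossen type).

Let us take the molecules one at a time, starting on the left. The single reactant holds a five-membered ring of two carbons, two oxygens and one nitrogen, and a pyridine ring is attached to it through a carbon-carbon single bond. In the five-membered ring, C8 is bonded to O4 and to O6, O4 to N7, N7 to C2, and C2 to O6. C8 also carries an unlabelled oxygen outside the ring, as a carbonyl group. C2 carries the pyridine ring, and C1 is the atom of that ring attached to it. Both ring neighbours of C1 are carbons bearing hydrogen, and the pyridine nitrogen stands one carbon further along on one side. The ring carbon opposite C1 is bonded to the pyridine nitrogen and carries a cyclopropyl group.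

The right side has two molecules, and the five-membered ring is gone. One is carbon dioxide: C8 stands between O4 and the unlabelled oxygen, and O4-C8 rises to a double bond. The other is the isocyanate, in which C1 passes from C2 to N7. Its chain runs from the pyridine ring through C1, N7 and C2 to O6, and C2-O6 rises to a double bond.

A reaction energy is the difference between the separate, relaxed molecules of the two sides; electronic energies in the gas phase are used throughout; both levels are run on one set of geometries, from B3LYP-D3(BJ)/def2-SVP.

This step's reaction energy reads -40.8 kcal/mol at B3LYP-D3(BJ)/def2-SVP and -37.4 kcal/mol at ωB97M-V/def2-TZVP, a shift of +3.4 kcal/mol.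

Over 256 counted steps of this class, the median shift is +3.1 kcal/mol, with eight of ten between +2.8 kcal/mol and +3.5 kcal/mol; this step, one of those counted, lies inside that span.

On a further step of the class, add 3.1 kcal/mol to its reaction energy at B3LYP-D3(BJ)/def2-SVP to estimate the one at ωB97M-V/def2-TZVP, with a margin of 0.4 kcal/mol (how far that span reaches from its median); the margin tells how well the one level can stand in for the other in this class, not how accurate either is.

On this step: -40.8 kcal/mol plus 3.1 kcal/mol gives -37.7 kcal/mol; at ωB97M-V/def2-TZVP the calculation gives -37.4 kcal/mol; the two values lie 0.3 kcal/mol apart, inside the margin.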